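What changes between the labelled atoms of `C[S@@:8]([CH2:5][CH:7]=[CH2:3])=[N:9]S(=O)(=O)c1ccc(Cl)cc1>>C[S:8][N:9](S(=O)(=O)c1ccc(Cl)cc1)[CH2:3][CH:7]=[CH2:5]`, and how far does the barrier of this step depend on the calculation behind it? S8 carries a methyl group, the allyl chain through its methylene carbon C5, and N9 through a bond drawn double; as drawn, S8 is a stereocentre. N9 carries the sulfonyl group of a para-chlorophenyl ring. C5 is bonded to the methine carbon C7, and C7 is drawn double to the terminal methylene carbon C3. The step drawn here, read from left to right, is a [2,3] rearrangement of an allyl sulfilimine to an N-allyl sulfenamide.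

C5-S8 breaks, which takes the allyl chain off sulfur at its methylene carbon. At the other end of the chain, C3-N9 forms. Within the chain, C3-C7 drops to a single bond and C7-C5 rises to a double bond. The sulfur-nitrogen bond, drawn double in the reactant, is drawn single in the product. In `[CH2:5]=[CH:7][CH2:3][N:9]([S:8]C)S(=O)(=O)c1ccc(Cl)cc1`, N9 bears the sulfonyl group, S8 and C3, S8 bears the methyl group and N9, and C5 is the terminal methylene carbon of the new double bond.

The geometries come from B3LYP-D3(BJ)/def2-SVP; the barriers, electronic energies in the gas phase, count from the reactant at its lowest located minimum. At B3LYP-D3(BJ)/def2-SVP this step's barrier is 10.4 kcal/mol, at B3LYP-D3(BJ)/def2-TZVP 13.8 kcal/mol: a move by +3.4 kcal/mol. In its class 70 steps are computed alike, median move +3.6 kcal/mol; eight of ten of those steps lie between +2.7 kcal/mol and +4.5 kcal/mol: this step lies inside that span. For a next step computed alike expect the barrier at B3LYP-D3(BJ)/def2-TZVP within 0.9 kcal/mol of its barrier at B3LYP-D3(BJ)/def2-SVP plus the class's median: it held in eight of ten or more of these steps. If nothing is added, this step's barrier at B3LYP-D3(BJ)/def2-SVP is 3.4 kcal/mol off the one at B3LYP-D3(BJ)/def2-TZVP; after the median is added the sum, 14.0 kcal/mol, stands 0.2 kcal/mol away, within the allowance. None of the 70 steps counted is this step.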